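`C[C:7](=[O:6])[CH:10]=[C:1]=[O:3].C[C:8](CC1CC1)=[O:2]`

Bonds to make: O6-C8 and C1-O2, both in `C[C:7](=[O:6])[CH:10]=[C:1]=[O:3].C[C:8](CC1CC1)=[O:2]>>C[C:7]1=[CH:10][C:1](=[O:3])[O:2][C@:8](C)(CC2CC2)[O:6]1`. As drawn, from left to right, this step is a [4+2] cycloaddition of an alpha-oxoketene with a carbonyl compound to a 1,3-dioxin-4-one.

Left side, two molecules. The alpha-oxoketene `C[C:7](=[O:6])[CH:10]=[C:1]=[O:3]` has a methyl group on C7, with C7 double-bonded to O6 and single-bonded to C10; C10 carries one hydrogen and is double-bonded to C1, and C1 is double-bonded to O3. The partner `C[C:8](=[O:2])CC1CC1` is an open-chain ketone: its carbonyl carbon C8 is double-bonded to O2 and carries a methyl group and a cyclopropylmethyl group.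

Right side, one molecule: `C[C:7]1=[CH:10][C:1](=[O:3])[O:2][C@:8](C)(CC2CC2)[O:6]1`, a six-membered ring running C7, C10, C1, O2, C8, O6 and back to C7. As drawn, no atom pair loses its bond altogether. O6-C7 drops to a single bond, C8-O2 drops to a single bond, and C10-C1 drops to a single bond, while C7-C10 rises to a double bond. C8 is now a stereocentre, drawn with a defined configuration, bearing the ring oxygens O2 and O6, the methyl group and the cyclopropylmethyl group. C7 keeps its methyl group as a ring substituent. O3 stands outside the ring as the carbonyl oxygen on C1.

Only the level of the energy changes: the geometries are those of B3LYP-D3(BJ)/def2-SVP; the energies are electronic, in the gas phase; reaction energies are differences between the separate, relaxed molecules of the two sides. The reaction energy of this step is -24.3 kcal/mol at B3LYP/def2-SVP, -31.8 kcal/mol at B3LYP-D3(BJ)/def2-SVP: the reaction energy shifts by -7.5 kcal/mol. Among the 473 steps counted for this class, the shift has its median at -6.1 kcal/mol; -7.6 kcal/mol to -4.3 kcal/mol holds eight of ten; among those counted, this step lies inside that span. With a further step of this class in hand, take 6.1 kcal/mol off its reaction energy at B3LYP/def2-SVP to estimate the one at B3LYP-D3(BJ)/def2-SVP, usually to within 1.8 kcal/mol, that span's farthest reach from its median; such a margin covers the move from one level to the other and says nothing of the error left at the second. Applied to this step, the rule turns -24.3 kcal/mol into -30.4 kcal/mol (less 6.1 kcal/mol); at B3LYP-D3(BJ)/def2-SVP the calculation gives -31.8 kcal/mol, a gap of 1.4 kcal/mol, inside the margin.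

How often such an estimate holds was counted on some computed cases of the class; for further cases it may hold less often.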